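The drawing `C/[CH:7]=[CH:2]\C[C:5](C)(C)[CH:1]=O>>C[C@@H:7]([CH:1]=O)[C@@H:2]1C[C:5]1(C)C` names the bonds to make and break: C5-C2 and C1-C7 form, and C5-C1 breaks. The steps of its class are taken from two public data sets and computed anew: those in which the same pattern of bonds between the same elements forms, breaks and changes in order.

The starting material is an open-chain unsaturated aldehyde with a single oxygen and no formal charge. Its chain runs from the formyl carbon C1 to the quaternary carbon C5, on to a methylene carbon, and then to the double bond between C2 and C7. C1 bears one hydrogen and the carbonyl oxygen. C5 bears two methyl groups and no hydrogen. C2 bears one hydrogen and the methylene carbon, while C7 bears one hydrogen and a methyl group. As drawn, that methylene carbon and that methyl group stand cis across the double bond.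

All four reacting atoms are carbons, and three of them, C1, C2 and C7, carry a hydrogen. C5-C1 is the bond that holds the formyl group on the quaternary carbon. In the same step, C2-C7 drops to a single bond. At the saddle point, C5, C1, C7 and C2 make a ring of four atoms.

The product holds a new three-membered carbon ring, made of C5, C2 and the methylene carbon between them. C5 is now a ring carbon with its two methyl groups. C2 is a ring carbon with one hydrogen and C7 as its substituent. C7 lies outside the ring and now bears the formyl carbon C1, a methyl group and one hydrogen. C2 and C7 are both drawn as stereocentres. The carbonyl group is drawn the same on each side of the arrow.

Both barriers are electronic energies in the gas phase, counted from the minimum at the reactant end of the path, on geometries from B3LYP-D3(BJ)/def2-SVP. 69.1 kcal/mol at B3LYP/def2-SVP, 68.5 kcal/mol at B3LYP-D3(BJ)/def2-SVP: this step's barrier moves by -0.6 kcal/mol between the two. For that change the class's median is -0.5 kcal/mol over 256 steps computed alike; eight of ten lie between -1.8 kcal/mol and +0.2 kcal/mol; this step lies inside that span. Between B3LYP/def2-SVP and B3LYP-D3(BJ)/def2-SVP the class's median move is small, -0.5 kcal/mol: on a next step of this class computed alike it is the allowance that counts: 1.3 kcal/mol around the barrier at B3LYP/def2-SVP with the median added, as in eight of ten or more of these steps. For this step the sum is 68.6 kcal/mol and the barrier at B3LYP-D3(BJ)/def2-SVP 68.5 kcal/mol: 0.1 kcal/mol apart, within the allowance; without the median added the miss is 0.6 kcal/mol; this step is itself among the 256 steps counted.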